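`[CH2:8]=[N+:5]=[N-:7].C/[CH:1]=[CH:4]\C=O`

Two bonds have to be made, C8-C4 and N7-C1, in the change drawn as `[CH2:8]=[N+:5]=[N-:7].C/[CH:1]=[CH:4]\C=O>>C[C@@H:1]1[N:7]=[N:5][CH2:8][C@@H:4]1C=O`. As drawn, from left to right, this step is a 1,3-dipolar cycloaddition of a diazo compound to an alkene. No bond is drawn as broken outright. In the diazo compound `[CH2:8]=[N+:5]=[N-:7]`, C8 bears two hydrogens and is joined to N5, the central nitrogen with the formal positive charge, while N7 is the terminal nitrogen with the formal negative charge. In the alkene `C/[CH:1]=[CH:4]\C=O`, C1 and C4 share the double bond, C1 carries the methyl group and C4 carries the carbonyl group, and the drawing sets these two groups cis. The drawn product is `C[C@@H:1]1[N:7]=[N:5][CH2:8][C@@H:4]1C=O`. Its ring holds five atoms, C1, N7, N5, C8 and C4, with the two nitrogens side by side, N7 bonded to C1 and N5 bonded to C8. C8-N5 drops to a single bond. C4-C1 drops to a single bond as well. N5-N7 is drawn double on both sides of the arrow.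

Two conventions apply to the account of this path. What follows is electronic energy at B3LYP-D3(BJ)/def2-SVP in the gas phase, with each barrier counted from the complex of the two partners, wherever nothing else is named. Bond orders are Wiberg bond orders in the IAO basis and charges are IAO charges.

How far apart do C8 and C4, and N7 and C1, stand at the opening of the stretch? In the calculation, 1% of the way along the stretch of the path in which the bonds change, the electronic energy at B3LYP-D3(BJ)/def2-SVP in the gas phase lies 6.2 kcal/mol above the complex of the two partners; C8-C4 measures 2.76 Å (bond order 0.04), N7-C1 measures 2.59 Å (0.06).

How high is the transition state? The computed path has a barrier of 16.7 kcal/mol above the complex of the two partners, in electronic energy at B3LYP-D3(BJ)/def2-SVP in the gas phase. Beside it stands a barrier of 18.5 kcal/mol above the complex of the two partners, in electronic energy at ωB97M-V/def2-TZVP//B3LYP-D3(BJ)/def2-SVP in the gas phase.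

Where does the transition state lie? On the computed path, 42% of the stretch of the path in which the bonds change lies before the transition state. Early or late is judged here by the bond orders: on average the two forming bonds have come 34% of their way at the transition state (early under 40%, late over 60%), which makes it early; the place on the way, in per cent of the stretch, is a second measure. At the transition state, N7-C1 and C8-C4 are about equally far along. The path has a single stage.

What do C8-C4 and N7-C1 measure once the energy has passed the transition state? By the calculation, 97% of the way along the stretch of the path in which the bonds change, the electronic energy at B3LYP-D3(BJ)/def2-SVP in the gas phase lies 19.0 kcal/mol below the complex of the two partners; C8-C4 measures 1.60 Å (bond order 0.93), N7-C1 measures 1.62 Å (0.90). From the point at 97% of that stretch the energy has 5.7 kcal/mol yet to fall to the minimum at the product end of the path. The calculation gives a reaction energy of -24.7 kcal/mol between the minima at the two ends of the path, in electronic energy at B3LYP-D3(BJ)/def2-SVP in the gas phase. With the geometries unchanged, a better level, ωB97M-V/def2-TZVP, gives this step a reaction energy of -32.5 kcal/mol.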